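On seeing `C=[C:4](C)[CH:8](O)[CH2:3][NH:5]N` set beside `O[CH:8]=[CH2:3]` and `C=[C:4](C)[NH:5]N`, the forecaster thought of a four-centre fragmentation in which the hydrazine nitrogen changes its carbon partner. Read off the drawings, the bookkeeping is short. N5-C4 forms. C8-C4 breaks, and C3-N5 breaks as well. C8-C3 rises to a double bond, the one that the hydroxyl-bearing product carries. The reacting atoms C3, C8, C4 and N5 make up a ring of four atoms at the transition state.

The forecaster reasoned that such a tight four-membered arrangement would be poorly matched electronically, and it expected a barrier above that of a six-centre shift. It thought that the hydroxyl group on C8 would steady the developing double-bond character next to it. The methyl group on C4 was expected to steady some positive character there as the neighbouring carbon-carbon bond stretches. The terminal amino group on N5 should, in the forecaster's view, make the migrating nitrogen a keener nucleophile. The forecaster judged that these helpers would take something off the barrier, and it expected the main cost of the four-centre shift to remain.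

On geometry, the forecaster pictured both breaking bonds stretched but not severed, with the nitrogen bridging its old and its new carbon. It expected the carbon-carbon bond to be the longer of the two at the transition state, and it reasoned that carbon-carbon bonds are longer to begin with. The forecaster concluded that a transition state with both old bonds partly broken and the new one partly made would be central.

The saddle point and the energies are the RGD1 data set's: electronic energies at B3LYP-D3/TZVP in the gas phase, each side as the set optimised it, each molecule on its own. The set assigned the saddle point to this reaction with a trained classifier and reports no path followed from it at a DFT level. Bond orders (Wiberg, IAO basis) and IAO charges are ours, at B3LYP-D3(BJ)/def2-SVP on the set's geometries.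

The geometry comes before the energies. In the optimised saddle point the carbon-carbon bond of the backbone appears as C8-C4 at 1.86 Å at the transition state. For this bond, the forecast of 2.15 Å for C8-C4 is 0.29 Å longer than the calculated value. The old bond to nitrogen is found as C3-N5 at 1.92 Å. The forecast of 2.05 Å for C3-N5 is 0.13 Å longer than the calculated value and counts as a hit. The guess that the carbon-carbon bond would be the longer of the two breaking bonds does not hold. The new bond to nitrogen shows up as N5-C4 at 1.53 Å.

The bond orders say how far each bond has changed in this one picture. On the new bond: N5-C4 has made 77% of its change in bond order. On the two old bonds, C8-C4 has made 44% of its change in bond order, and C3-N5 has made 51% of its change in bond order. The bond between the two carbons of the enol fragment stands as C8-C3 with a bond order of 1.21. Over the set of them, the three forming and breaking bonds have made 57% of their change in bond order on average. As to where the saddle point sits between the two sides, the blind forecast that the transition state would be central holds: the saddle point is central.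

Now the energies. The computed balance of the step is an 18.1 kcal/mol reaction energy. For the back reaction the calculation has a reverse barrier of 56.4 kcal/mol above the separate products. In the forward direction the saddle point means a barrier above the reactant that comes to 74.5 kcal/mol. Concerning that height, the blind forecast of 58.0 kcal/mol for the barrier lies 16.5 kcal/mol under the calculated value.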